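How can one saddle point have several barriers, and which of them is the barrier of this step?

Let us begin with the drawing and take it slowly: `Fc1ccccc1[C:3]#[N+:5][S-:8].CC[C:6]#[CH:1]>>CC[c:6]1[s:8][n:5][c:3](-c2ccccc2F)[cH:1]1`. In the molecule on the left, C3 carries a benzene ring with a fluorine on the ring carbon next to the point of attachment. C3 is joined to N5, and N5 to S8; N5 carries the formal positive charge and S8 the formal negative one. In the other molecule, C6 carries an ethyl group and C1 a hydrogen, with a triple bond between them. C3-C1 forms, joining the carbon with the benzene ring to the carbon with the hydrogen. S8-C6 forms as well, joining sulfur to the carbon with the ethyl group. The product as drawn has a five-membered ring. As drawn, from left to right, this step is a 1,3-dipolar cycloaddition of a nitrile sulfide to an alkyne.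

Here is what stays open. How high is the climb to the saddle point? From where is that climb counted? And how far does the figure move when the level or the surrounding medium changes?

A barrier is a difference between two energies, so it needs a zero as well as a top. We need a convention before any energy: the level is ωB97M-V/def2-TZVP//B3LYP-D3(BJ)/def2-SVP in the gas phase and the energies are given in electronic energy, unless something else is named; a barrier is counted from the separated molecules. The step presents a barrier in electronic energy above the separated molecules at ωB97M-V/def2-TZVP//B3LYP-D3(BJ)/def2-SVP in the gas phase that comes to 11.2 kcal/mol.

The separated molecules are one zero, and there is a second. The same saddle point also has a barrier in electronic energy above the complex of the two partners at ωB97M-V/def2-TZVP//B3LYP-D3(BJ)/def2-SVP in the gas phase that comes to 16.6 kcal/mol. How far apart do the two zeros lie at the level of the geometries? Counted from the complex of the two partners the barrier in electronic energy at B3LYP-D3(BJ)/def2-SVP in the gas phase is 6.8 kcal/mol higher than counted from the separated molecules. Keep basis-set superposition in mind: with a double-zeta basis, partners that sit close use each other's basis functions, so the complex and the saddle point both come out a few kcal/mol too low relative to the separated molecules.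

Now keep the geometries and the zero of the separated molecules, and change only the level. On the geometries optimised at B3LYP-D3(BJ)/def2-SVP, the saddle point's and those of the minima on both sides, the barrier in electronic energy above the separated molecules in the gas phase comes to 7.5 kcal/mol at B3LYP-D3(BJ)/def2-SVP, 13.0 kcal/mol at M06-2X/def2-TZVP, 8.6 kcal/mol at PBE0-D3(BJ)/def2-TZVP, 11.2 kcal/mol at ωB97X-D/def2-SVP and 11.2 kcal/mol at ωB97M-V/def2-TZVP. What does each shift come to against the level of the geometries? Set against B3LYP-D3(BJ)/def2-SVP, PBE0-D3(BJ)/def2-TZVP//B3LYP-D3(BJ)/def2-SVP raises the barrier, counted from the separated molecules, by 1.1 kcal/mol, both in electronic energy in the gas phase. Next, set against B3LYP-D3(BJ)/def2-SVP, ωB97X-D/def2-SVP//B3LYP-D3(BJ)/def2-SVP raises the barrier, counted from the separated molecules, by 3.7 kcal/mol, both in electronic energy in the gas phase. Then, set against B3LYP-D3(BJ)/def2-SVP, M06-2X/def2-TZVP//B3LYP-D3(BJ)/def2-SVP raises the barrier, counted from the separated molecules, by 5.5 kcal/mol, both in electronic energy in the gas phase.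

Last comes the medium around the molecules, with two solvents and two models for each. Going from the gas phase to a conductor-like polarizable continuum model of toluene at B3LYP-D3(BJ)/def2-SVP, in electronic energy, raises the barrier, counted from the separated molecules, by 1.2 kcal/mol. Alongside it, going from the gas phase to the SMD (solvation model based on density) continuum model of toluene at B3LYP-D3(BJ)/def2-SVP, in electronic energy, raises the barrier, counted from the separated molecules, by 2.1 kcal/mol. Then, going from the gas phase to a conductor-like polarizable continuum model of acetonitrile at B3LYP-D3(BJ)/def2-SVP, in electronic energy, raises the barrier, counted from the separated molecules, by 2.3 kcal/mol. Alongside that, going from the gas phase to the SMD (solvation model based on density) continuum model of acetonitrile at B3LYP-D3(BJ)/def2-SVP, in electronic energy, raises the barrier, counted from the separated molecules, by 2.6 kcal/mol.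

Where does the step lead? The path ends with a reaction energy in electronic energy between the minima at the two ends of the path at B3LYP-D3(BJ)/def2-SVP in the gas phase that comes to -70.5 kcal/mol. The step has a reaction energy in electronic energy between the minima at the two ends of the path at ωB97M-V/def2-TZVP//B3LYP-D3(BJ)/def2-SVP in the gas phase that comes to -79.0 kcal/mol.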